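What could the forecaster see? It had the drawn structures, the list of bonds that change, the level and the medium. It could not see a barrier, a distance at the saddle point or a bond order. The reaction before it was `C[N:2]1[C:8](=[O:1])[C:3](=[O:6])[CH:7]=[C:5]1c1ccco1>>C/[N:2]=[C:5](\c1ccco1)[CH:7]=[C:3]=[O:6].[C-:8]#[O+:1]`. The step drawn here, read from left to right, is a loss of carbon monoxide from a pyrrole-2,3-dione to an imidoylketene.

What can be read off that drawing without any calculation? The molecule on the left holds a ring of five atoms. N2 carries a methyl group and C5 carries a furyl group. C8 and C3 sit side by side, and each bears a carbonyl oxygen, O1 on C8 and O6 on C3. C7 and C5 share the double bond of the ring. Two bonds break, N2-C8 and C8-C3, both at C8, so C8 leaves with O1 as carbon monoxide. What stays opens to a chain: N2-C5 rises to a double bond, C7-C5 drops to a single bond and C3-C7 rises to a double bond, while in the departing carbon monoxide C8-O1 rises to a triple bond.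

Beyond the drawing, everything is inference. The forecaster reasoned that N2-C8 was an amide-type bond strengthened by the nitrogen lone pair. It thought C8-C3 weak because the two carbonyl carbons would repel each other and gain little from conjugation. It expected C8-C3 to be stretched much further than N2-C8 at the transition state. The forecaster argued that two bonds had to break against a loss of ring stabilisation before the cumulated bonds of the product could form, and that this cost would set the height of the barrier. It thought the furyl and methyl groups would lower that barrier somewhat. The forecaster concluded that the transition state would be central. It reasoned that the weak bond would be nearly gone while the strong one would still be largely intact.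

Each of those claims needs a number of its own. What does it cost to reach the saddle point at all? Barriers are counted from the minimum at the reactant end of the path; unless something else is named they are given in free energy (low modes after Grimme, 1 atm), in the gas phase, at ωB97M-V/def2-TZVP//B3LYP-D3(BJ)/def2-SVP. For this step the calculation arrives at a barrier in free energy (low modes after Grimme, 1 atm) above the minimum at the reactant end of the path at ωB97M-V/def2-TZVP//B3LYP-D3(BJ)/def2-SVP in the gas phase that comes to 38.9 kcal/mol. The blind forecast of 34.0 kcal/mol for the barrier in free energy (low modes after Grimme, 1 atm) above the minimum at the reactant end of the path at ωB97M-V/def2-TZVP//B3LYP-D3(BJ)/def2-SVP in the gas phase came out 4.9 kcal/mol too low.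

What is the balance of the whole step? The calculation returns a 22.9 kcal/mol reaction energy in free energy (low modes after Grimme, 1 atm) between the minima at the two ends of the path at ωB97M-V/def2-TZVP//B3LYP-D3(BJ)/def2-SVP in the gas phase.

Now the geometry, one bond at a time. How far apart are the nitrogen and the departing carbon? The optimised structures have N2-C8 at 1.40 Å at the reactant end of the path and N2-C8 at 2.09 Å at the transition state. The forecast of 1.68 Å for N2-C8 came out 0.41 Å too short.

And the bond between the two carbonyl carbons? Here the calculation places C8-C3 at 1.56 Å at the reactant end of the path and C8-C3 at 2.34 Å at the transition state. The forecast of 2.10 Å for C8-C3 came out 0.24 Å too short.

Distances alone leave the look of the transition state open, and a second measure is needed. By bond order is meant the Wiberg bond order in the IAO basis, by charge the IAO charge, at B3LYP-D3(BJ)/def2-SVP.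

What do the bonds of the remaining chain look like at the saddle point? The computed structure has N2-C5 with a bond order of 1.65 at the transition state, C3-C7 with a bond order of 1.54 and C7-C5 with a bond order of 1.12. Around the two oxygens it shows C8-O1 with a bond order of 2.32 and C3-O6 with a bond order of 2.00.

And what remains of the two bonds that break? The calculation has N2-C8 with a bond order of 0.32 and C8-C3 with a bond order of 0.20.

How much of the way from reactant to product does that represent? N2-C8 has made 73% of its change in bond order, and C8-C3 has made 77% of its change in bond order. The guess that N2-C8 would still be largely intact does not hold: the two bonds break more evenly than forecast. On average the two breaking bonds stand at 75% of their change in bond order.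

Do the two bonds move as a pair, and is there any stop along the way? The step carries a synchronicity of 0.98 at the transition state. Along the path the bonds change in one stage.

One question remains, the place of the saddle point on the path. The blind forecast that the transition state would be central does not hold: the transition state is late.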